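Two groups stand out in the structures as drawn, a trifluoroacetyl group on one nitrogen of the azomethine imine and a pyridine ring on one carbon of the alkyne: `C[N+:8](=[CH2:5])[N-:1]C(=O)C(F)(F)F.c1ccc([C:4]#[CH:6])nc1>>C[N:8]1[CH2:5][C:4](c2ccccn2)=[CH:6][N:1]1C(=O)C(F)(F)F`.

The step drawn here, read from left to right, is a 1,3-dipolar cycloaddition of an azomethine imine to an alkyne.

In the azomethine imine, N1 carries the formal negative charge and is bonded to the carbonyl carbon of the trifluoroacetyl group, whose neighbouring carbon bears the three fluorine atoms. N8 carries the formal positive charge and a methyl group, and it is joined by a double bond to C5. C5 is a methylene end, with two hydrogens and no further substituent. In the alkyne, C4 bears the pyridine ring, attached through the ring carbon next to the ring nitrogen, and C6 is the terminal carbon with a single hydrogen. Two bonds form: C5-C4 joins the methylene end to the substituted alkyne carbon, and N1-C6 joins the acylated nitrogen to the terminal alkyne carbon. C5-N8 drops to a single bond, and the C4-C6 triple bond becomes a double bond. The product is a neutral five-membered ring of N1, N8, C5, C4 and C6.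

Barriers are heights above the separated molecules; a solvent model enters by single points alone, on the geometries optimised in the gas phase; the level is B3LYP-D3(BJ)/def2-SVP throughout, and the kind of energy is electronic. This step's barrier stands at 2.3 kcal/mol in the gas phase and at 5.5 kcal/mol in a conductor-like polarizable continuum model of toluene, and the shift is +3.2 kcal/mol. Looking at all 187 counted steps of this class, eight of ten shifts lie from +1.0 kcal/mol to +3.0 kcal/mol, around a median of +1.7 kcal/mol; this step is one of the counted; it lies above that span. Should a further step of the class come up, its barrier in the gas phase plus 1.7 kcal/mol stands for the one in the conductor-like model of toluene, plus or minus 1.3 kcal/mol (so far does the span reach from its median); such a margin leaves the continuum model's own error aside; at 1.3 kcal/mol the margin is over half of the median's 1.7 kcal/mol: the rule says which way the barrier shifts rather than how far. Carried out on this step, the rule gives 2.3 kcal/mol plus 1.7 kcal/mol, that is 4.0 kcal/mol; the calculation in the conductor-like model of toluene gives 5.5 kcal/mol, so that 1.5 kcal/mol lies between the two, outside the margin; the barrier in the gas phase, left as it is, lies 3.2 kcal/mol from the value computed in the conductor-like model of toluene.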